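At the reactant end of the path two intact molecules lie side by side: the propargylic alcohol `C#[C:3][CH2:1][OH:4]` and carbamic acid `N[C:7](O)=[O:6]`. In the alcohol, the methylene carbon C1 carries both the alkynyl carbon C3 and the hydroxyl oxygen O4, and O4 holds the hydrogen H4. In the acid, the carbon C7 bears an amino group, a hydroxyl group and the doubly bonded oxygen O6. The products are formaldehyde `[O:4]=[CH2:1]` and the adduct `C#[C:3][C:7](N)(O)[OH:6]`, in which C7 has four single bonds.

Reading the two sides against each other gives the list of changes. C3-C7 forms and H4-O6 forms. C1-C3 breaks and O4-H4 breaks. C1-O4 rises to a double bond, and C7-O6 drops to a single bond. The alkynyl group thus passes from one carbon to another while a hydrogen passes from one oxygen to another, and the reacting atoms C1, C3, C7, O6, H4 and O4 form a ring of six atoms at the transition state.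

The drawn structures leave several matters open. Does the hydrogen transfer change in company with the carbon transfer, or does one of them come ahead of the other? Where on the path does the transition state lie? How high is the barrier?

Two conventions are needed for what comes next. For the energies, the level is B3LYP-D3(BJ)/def2-SVP in the gas phase and the energies are given in electronic energy, unless something else is named; a barrier is counted from the complex of the two partners. For the bonds, the bond orders are of Wiberg's kind, in the IAO basis.

The place to start looking is the hydrogen between the two oxygens and the gap between C3 and C7, close to the start of the stretch: at 2% of the stretch of the path in which the bonds change the electronic energy at B3LYP-D3(BJ)/def2-SVP in the gas phase is 21.6 kcal/mol above the complex of the two partners, with C3-C7 at 2.55 Å (bond order 0.03), H4-O6 at 1.56 Å (0.15), C1-C3 at 1.64 Å (0.96), O4-H4 at 1.00 Å (0.71).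

The question of sequence concerns the two new bonds. In the calculation, along the path H4-O6 changes before C3-C7. The two bonds to the hydrogen can be asked about in the same way, and here along the path O4-H4 and H4-O6 change together.

The location of the saddle point is the second open matter, and the transition state lies at 58% of the stretch of the path in which the bonds change. On the degree of bond change there, judged by how far the bond changes have come, the transition state is late.

What remains to inspect is the region past the saddle point, where the alkynyl carbon stands between its old partner C1 and its new partner C7, and the hydrogen between O4 and O6: at 74% of the stretch of the path in which the bonds change the electronic energy at B3LYP-D3(BJ)/def2-SVP in the gas phase is 66.0 kcal/mol above the complex of the two partners, with C3-C7 at 1.90 Å (bond order 0.61), H4-O6 at 0.99 Å (0.73), C1-C3 at 2.31 Å (0.18), O4-H4 at 1.65 Å (0.12).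

The height of the path is the final matter. The computed profile has a 69.1 kcal/mol barrier in electronic energy above the complex of the two partners at B3LYP-D3(BJ)/def2-SVP in the gas phase. A single-point evaluation on the same geometries yields a 72.6 kcal/mol barrier in electronic energy above the complex of the two partners at ωB97M-V/def2-TZVP//B3LYP-D3(BJ)/def2-SVP in the gas phase.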